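`C[C@H]1[C@H](C)[C@@H:1]2[N:8]=[N:2][C@H:7]1[CH:5]=[N:3]2`

Let us start with what stands on the board. We have a bicyclic cage with two bridgeheads, C1 and C7, and each carries one hydrogen. C1 holds N8 of the azo bridge and N3 of the imine bridge, while C7 holds N2 and C5. Each bridgehead also sits next to a saturated carbon bearing a methyl group.

Here is the step we want to think through: `C[C@H]1[C@H](C)[C@@H:1]2[N:8]=[N:2][C@H:7]1[CH:5]=[N:3]2>>C[C@H]1[C@H](C)[CH:1]=[N:3][CH:5]=[CH:7]1.[N:2]#[N:8]`. As drawn, from left to right, this step is a retro-Diels-Alder loss of dinitrogen from the bridged adduct of an azine and an alkene or allene.

Reading across the arrow, C7-N2 breaks and N8-C1 breaks. N2-N8 leaves as dinitrogen. C1-N3 rises to a double bond, C7-C5 rises to a double bond, and N3-C5 drops to a single bond. What stays behind is a six-membered ring holding both methyl-bearing carbons.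

What should we have in mind before any energy goes on the board? The forecaster reasoned that the very stable dinitrogen and the opening of the cage should drive the reaction strongly downhill. It argued that stretching both bridgehead bonds at once should cost energy. It reasoned that the incipient triple bond and the imine bridge should pay back part of that cost.

So how high is the climb? The setting, unless another is named: electronic energy, ωB97M-V/def2-TZVP//B3LYP-D3(BJ)/def2-SVP, the gas phase, with a barrier measured from the reactant at its lowest located minimum. The calculation finds an 11.2 kcal/mol barrier in electronic energy above the reactant at its lowest located minimum at ωB97M-V/def2-TZVP//B3LYP-D3(BJ)/def2-SVP in the gas phase. On the height of this climb, the blind forecast of 29.0 kcal/mol for the barrier in electronic energy above the reactant at its lowest located minimum at ωB97M-V/def2-TZVP//B3LYP-D3(BJ)/def2-SVP in the gas phase came out 17.8 kcal/mol too high.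

Now we walk along the kinds of energy, starting from that bare electronic value. With zero-point energy our ladder has a 9.2 kcal/mol barrier in electronic energy with zero-point energy above the reactant at its lowest located minimum at ωB97M-V/def2-TZVP//B3LYP-D3(BJ)/def2-SVP in the gas phase. Enthalpy gives a 9.5 kcal/mol barrier in enthalpy above the reactant at its lowest located minimum at ωB97M-V/def2-TZVP//B3LYP-D3(BJ)/def2-SVP in the gas phase. The next rung carries a 9.0 kcal/mol barrier in free energy (harmonic, 1 atm) above the reactant at its lowest located minimum at ωB97M-V/def2-TZVP//B3LYP-D3(BJ)/def2-SVP in the gas phase. Treating the low modes brings us to a 9.0 kcal/mol barrier in free energy (low modes after Grimme, 1 atm) above the reactant at its lowest located minimum at ωB97M-V/def2-TZVP//B3LYP-D3(BJ)/def2-SVP in the gas phase.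

The standard state is the reference concentration at which every dissolved species is counted in a free energy. Changing that reference, we write a 9.0 kcal/mol barrier in free energy (harmonic, 1 M) above the reactant at its lowest located minimum at ωB97M-V/def2-TZVP//B3LYP-D3(BJ)/def2-SVP in the gas phase. The low-mode treatment on the same reference gives a 9.0 kcal/mol barrier in free energy (low modes after Grimme, 1 M) above the reactant at its lowest located minimum at ωB97M-V/def2-TZVP//B3LYP-D3(BJ)/def2-SVP in the gas phase.

Now we keep the structures and change the method. Level after level on the same structures (the saddle point and the minima on both sides, from B3LYP-D3(BJ)/def2-SVP), the barrier in electronic energy above the reactant at its lowest located minimum in the gas phase reads 7.8 kcal/mol at B3LYP-D3(BJ)/def2-SVP, 6.5 kcal/mol at B3LYP-D3(BJ)/def2-TZVP, 11.5 kcal/mol at PBE0-D3(BJ)/def2-SVP, 10.6 kcal/mol at PBE0-D3(BJ)/def2-TZVP and 11.2 kcal/mol at ωB97M-V/def2-TZVP. Staying with the functional of the geometry, set against B3LYP-D3(BJ)/def2-SVP, B3LYP-D3(BJ)/def2-TZVP//B3LYP-D3(BJ)/def2-SVP lowers the barrier, counted from the reactant at its lowest located minimum, by 1.3 kcal/mol; both barriers are in electronic energy in the gas phase. Turning to the other functional, set against B3LYP-D3(BJ)/def2-SVP, PBE0-D3(BJ)/def2-SVP//B3LYP-D3(BJ)/def2-SVP raises the barrier, counted from the reactant at its lowest located minimum, by 3.7 kcal/mol; both barriers are in electronic energy in the gas phase. With its second basis set, set against B3LYP-D3(BJ)/def2-SVP, PBE0-D3(BJ)/def2-TZVP//B3LYP-D3(BJ)/def2-SVP raises the barrier, counted from the reactant at its lowest located minimum, by 2.8 kcal/mol; both barriers are in electronic energy in the gas phase.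

Last come the continuum media. For the polar solvent, going from the gas phase to a conductor-like polarizable continuum model of acetonitrile at B3LYP-D3(BJ)/def2-SVP, in electronic energy, raises the barrier, counted from the reactant at its lowest located minimum, by 1.9 kcal/mol. A second model of that solvent follows, and going from the gas phase to the SMD (solvation model based on density) continuum model of acetonitrile at B3LYP-D3(BJ)/def2-SVP, in electronic energy, raises the barrier, counted from the reactant at its lowest located minimum, by 2.4 kcal/mol. For the other solvent, going from the gas phase to the SMD (solvation model based on density) continuum model of toluene at B3LYP-D3(BJ)/def2-SVP, in electronic energy, raises the barrier, counted from the reactant at its lowest located minimum, by 1.2 kcal/mol.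

Where does the step lead? The path ends with a -34.4 kcal/mol reaction energy in electronic energy between the minima at the two ends of the path at ωB97M-V/def2-TZVP//B3LYP-D3(BJ)/def2-SVP in the gas phase. The same two ends carry a -31.9 kcal/mol reaction energy in electronic energy between the minima at the two ends of the path at B3LYP-D3(BJ)/def2-SVP in the gas phase. The products deliver a -32.7 kcal/mol reaction energy in electronic energy between the separate, relaxed molecules of the two sides at ωB97M-V/def2-TZVP//B3LYP-D3(BJ)/def2-SVP in the gas phase. The blind forecast of -48.0 kcal/mol for the reaction energy in electronic energy between the separate, relaxed molecules of the two sides at ωB97M-V/def2-TZVP//B3LYP-D3(BJ)/def2-SVP in the gas phase came out 15.3 kcal/mol too low.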